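`O=[N+]([O-])c1cccc(-c2ccc[c:6]([N:8]=[N+:2]=[N-:4])[n:9]2)c1`

Let us start with what stands on the board. We have a pyridine ring, and its carbon C6 carries an azide group through N8. Along that chain N8 is joined to N2, and N2 to the terminal atom N4. As drawn, N2 bears a positive formal charge and N4 a negative one. Right next to C6 in the ring stands the ring nitrogen N9. The other ring carbon bonded to N9 carries a phenyl ring, and that phenyl ring has a nitro group meta to the bond between the two rings. So the azide group and the aryl group flank N9, one on each side.

Here is the step as we draw it: `O=[N+]([O-])c1cccc(-c2ccc[c:6]([N:8]=[N+:2]=[N-:4])[n:9]2)c1>>O=[N+]([O-])c1cccc(-c2ccc[c:6]3[n:8][n:2][n:4][n:9]23)c1`. The step drawn here, read from left to right, is an azide-tetrazole ring closure.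

On the right-hand side we count a new five-membered ring, holding four nitrogen atoms and one carbon, fused to the six-membered ring. The bond that forms is N9-N4, and it joins the terminal atom of the chain to the ring nitrogen. C6-N8 and N2-N4 both stand inside the new ring. Nothing is drawn as breaking. The phenyl ring and its nitro group come through the drawing unchanged.

We need two conventions for what comes next: barriers are counted from the minimum at the reactant end of the path; unless something else is named they are given in electronic energy, in the gas phase, at B3LYP-D3(BJ)/def2-SVP, and the bond orders are of Wiberg's kind, in the IAO basis.

The pair of atoms to watch along the path is N9 and N4. 26% into the stretch of the path in which the bonds change, the electronic energy at B3LYP-D3(BJ)/def2-SVP in the gas phase stands at 19.2 kcal/mol above the minimum at the reactant end of the path; N9-N4 is 2.21 Å long (bond order 0.23).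

How many stages does the path have? The path has a single stage.

Where does the transition state lie? The transition state comes at 50% of the stretch of the path in which the bonds change, and judged by how far the bond changes have come, the transition state is early.

How high is the barrier at that saddle point? The calculation gives a barrier in electronic energy above the minimum at the reactant end of the path at B3LYP-D3(BJ)/def2-SVP in the gas phase that comes to 21.4 kcal/mol, and beside it stands a barrier in electronic energy above the minimum at the reactant end of the path at ωB97M-V/def2-TZVP//B3LYP-D3(BJ)/def2-SVP in the gas phase that comes to 20.5 kcal/mol.

At what point of the stretch is the new bond between N9 and N4 half changed? N9-N4 is half changed at 60% of the stretch of the path in which the bonds change.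

We turn to N9-N4 once more. 97% into the stretch of the path in which the bonds change, the electronic energy at B3LYP-D3(BJ)/def2-SVP in the gas phase stands at 8.7 kcal/mol above the minimum at the reactant end of the path; N9-N4 is 1.45 Å long (bond order 1.09). The point at 97% of that stretch is not the path's end: its energy stands 4.4 kcal/mol above the minimum at the product end of the path. The calculation finds a reaction energy in electronic energy between the minima at the two ends of the path at B3LYP-D3(BJ)/def2-SVP in the gas phase that comes to 4.3 kcal/mol.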